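On the board we have `N#Cc1cccc([C@H:9]2[CH:5]=[CH:8][CH2:7][S@@:2](=O)[O:1]2)c1>>N#Cc1cccc(/[CH:9]=[CH:5]\[CH:8]=[CH2:7])c1.O=[S:2]=[O:1]`. C9 carries the phenyl ring with its cyano group, which stands meta to the ring junction, and C9 also carries O1. Its other neighbour in the ring is C5, an alkene carbon doubly bound to C8. C7 is a methylene group between C8 and S2, and S2 bears O1 plus a second oxygen. So the ring holds six atoms: C9, C5, C8, C7, S2 and O1.

The step drawn here, read from left to right, is a retro-hetero-Diels-Alder loss of sulfur dioxide from a sultine to a diene.

Two bonds break, C7-S2 and C9-O1. C7-C8 rises to a double bond, C5-C9 rises to a double bond, O1-S2 rises to a double bond, and C8-C5 drops to a single bond. In the calculation, the reacting atoms form a ring of six atoms at the transition state, with an exo shape.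

Several things are open for us. How high is the saddle point? From which point do we count it? How far does that number move with the level of theory, and with the medium around the molecule?

We need a convention before any number: energies are given in electronic energy at ωB97M-V/def2-TZVP//B3LYP-D3(BJ)/def2-SVP in the gas phase, unless something else is named, and a barrier is counted from the reactant at its lowest located minimum. Our sultine faces a barrier in electronic energy above the reactant at its lowest located minimum at ωB97M-V/def2-TZVP//B3LYP-D3(BJ)/def2-SVP in the gas phase that comes to 24.5 kcal/mol.

One molecule reacts here, so the count starts from that molecule alone. The minimum at the reactant end of the path is a starting point of its own, and counting from it we write down a barrier in electronic energy above the minimum at the reactant end of the path at ωB97M-V/def2-TZVP//B3LYP-D3(BJ)/def2-SVP in the gas phase that comes to 24.5 kcal/mol.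

Now we keep the geometries and change the level. On the geometries optimised at B3LYP-D3(BJ)/def2-SVP, the saddle point's and those of the minima on both sides, the barrier in electronic energy above the reactant at its lowest located minimum in the gas phase comes to 18.4 kcal/mol at B3LYP-D3(BJ)/def2-SVP, 24.7 kcal/mol at M06-2X/def2-TZVP, 24.8 kcal/mol at ωB97X-D/6-311+G(d,p), 23.1 kcal/mol at ωB97X-D/def2-TZVP and 24.5 kcal/mol at ωB97M-V/def2-TZVP.

Each of these stands against the level that made the geometries, and we take them one by one. Going from B3LYP-D3(BJ)/def2-SVP to M06-2X/def2-TZVP//B3LYP-D3(BJ)/def2-SVP, in electronic energy in the gas phase, raises the barrier, counted from the reactant at its lowest located minimum, by 6.3 kcal/mol. Beside that, going from B3LYP-D3(BJ)/def2-SVP to ωB97X-D/6-311+G(d,p)//B3LYP-D3(BJ)/def2-SVP, in electronic energy in the gas phase, raises the barrier, counted from the reactant at its lowest located minimum, by 6.4 kcal/mol. Then, going from B3LYP-D3(BJ)/def2-SVP to ωB97X-D/def2-TZVP//B3LYP-D3(BJ)/def2-SVP, in electronic energy in the gas phase, raises the barrier, counted from the reactant at its lowest located minimum, by 4.7 kcal/mol.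

The medium comes last: we stay with the level of the geometries and place a continuum around the molecule. Going from the gas phase to a conductor-like polarizable continuum model of acetonitrile at B3LYP-D3(BJ)/def2-SVP, in electronic energy, moves the barrier, counted from the reactant at its lowest located minimum, by 0.2 kcal/mol, which counts as about the same. Next to it on the board, going from the gas phase to the SMD (solvation model based on density) continuum model of acetonitrile at B3LYP-D3(BJ)/def2-SVP, in electronic energy, moves the barrier, counted from the reactant at its lowest located minimum, by 0.3 kcal/mol, which counts as about the same. For the other medium, going from the gas phase to a conductor-like polarizable continuum model of toluene at B3LYP-D3(BJ)/def2-SVP, in electronic energy, moves the barrier, counted from the reactant at its lowest located minimum, by 0.2 kcal/mol, which counts as about the same. And going from the gas phase to the SMD (solvation model based on density) continuum model of toluene at B3LYP-D3(BJ)/def2-SVP, in electronic energy, moves the barrier, counted from the reactant at its lowest located minimum, by 0.2 kcal/mol, which counts as about the same.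

Where does the step lead? The step ends with a reaction energy in electronic energy between the minima at the two ends of the path at B3LYP-D3(BJ)/def2-SVP in the gas phase that comes to 5.8 kcal/mol. It also shows a reaction energy in electronic energy between the minima at the two ends of the path at ωB97M-V/def2-TZVP//B3LYP-D3(BJ)/def2-SVP in the gas phase that comes to 3.9 kcal/mol.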